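On seeing `C[C:5](C)=[C:8]=O.C[C:3]#[C:6]Br>>C[C:5]1(C)[C:8](=O)[C:6](Br)=[C:3]1C`, the forecaster thought first of the central carbon C8 and its empty in-plane orbital. As drawn, from left to right, this step is a [2+2] cycloaddition of a ketene with an alkyne to a cyclobutenone. Partner A is `C[C:5](C)=[C:8]=O`, which bears C5 and C8, and partner B is `C[C:3]#[C:6]Br`, which bears C3 and C6.

The drawing settles the basics. C5 carries two methyl groups and is doubly bonded to C8, and C8 carries the oxygen. C3 carries a methyl group, C6 carries the bromine, and those two carbons are triply bonded. The new bonds to be made are C5-C3 and C8-C6. The product as drawn has a four-membered ring.

The forecaster reasoned that the pi bond of the alkyne would attack that empty orbital on C8. It reasoned that C6 would be the end to reach for C8. It supposed that the bromine on C6 should feed lone-pair density into the developing bond, but this is probably mistaken, since such donation pushes density towards the far carbon C3. The methyl group on C3 should support cationic character at that carbon. The forecaster expected C5 to close its bond to C3 only later on the same path. The forecaster pictured C8-C6 as the short bond at the transition state and C5-C3 as the long one. The two methyl groups on C5 should hold back that second closure and push the barrier up somewhat. The forecaster argued that the linear alkyne would have to bend. It also argued that bending both partners would carry a real cost in energy on the way up from the complex. From that cost the forecaster guessed a figure for the barrier. The forecaster reasoned that a product so far downhill would rule out a late transition state. The forecaster concluded that the transition state would be central overall.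

What does the transition state look like in the calculation? It is a saddle point with a single imaginary frequency of 430i cm-1. The optimised structure has a C8-C6 distance of 1.83 Å at the transition state. The forecast of 2.10 Å for C8-C6 is 0.27 Å longer than the calculated value. The other new bond shows a C5-C3 distance of 2.92 Å. The forecast of 2.75 Å for C5-C3 is 0.17 Å shorter than the calculated value. The closed ring then shows a C8-C6 distance of 1.49 Å at the product end of the path and a C5-C3 distance of 1.54 Å.

Distances tell one part of the story, and the bonding tells another. By bond order is meant the Wiberg bond order in the IAO basis, by charge the IAO charge, at B3LYP-D3(BJ)/def2-SVP. The two new bonds show C8-C6 with a bond order of 0.47 at the transition state and C5-C3 with a bond order of 0.12. The old double bond of partner A and the old triple bond of partner B appear as C5-C8 with a bond order of 1.48 and C6-C3 with a bond order of 2.29. How far has each new bond come? C8-C6 stands at 46% of its change in bond order, and C5-C3 stands at 13% of its change in bond order. On average the two forming bonds stand at 29% of their change in bond order. The blind forecast that the transition state would be central does not hold: this is an early transition state.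

Next comes the shape of the path. The path runs in two stages through a single transition state, with no minimum between them. Along the path C5-C3 lags behind C8-C6. The motion at the saddle point belongs to one bond: of the stretching of the two forming bonds in the imaginary mode, C8-C6 makes up 98%.

Charge also passes between the molecules. Partner B has given up 0.17 e of charge at the transition state, and partner A has taken up 0.17 e of charge at the transition state. Atom by atom, the calculation has 0.40 e on C8 at the reactant end of the path beside 0.32 e on C8 at the transition state. At the other end of the story stands the alkyne carbon with -0.03 e on C3 at the reactant end of the path beside 0.06 e on C3 at the transition state.

That leaves the cost of the step. Energies are given in free energy (harmonic, 1 M) at ωB97M-V/def2-TZVP//B3LYP-D3(BJ)/def2-SVP in the gas phase, unless something else is named, and a barrier is counted from the complex of the two partners. For the whole step the calculation gives a reaction energy in free energy (harmonic, 1 M) between the minima at the two ends of the path at ωB97M-V/def2-TZVP//B3LYP-D3(BJ)/def2-SVP in the gas phase that comes to -41.5 kcal/mol. Reaching the transition state asks something of each molecule. Partner A pays an electronic distortion energy of partner A of 23.1 kcal/mol at B3LYP-D3(BJ)/def2-SVP in the gas phase. Partner B pays an electronic distortion energy of partner B of 7.1 kcal/mol at B3LYP-D3(BJ)/def2-SVP in the gas phase. Once bent, the two meet with an electronic interaction energy of -10.9 kcal/mol between the two distorted partners at the transition state at B3LYP-D3(BJ)/def2-SVP in the gas phase. The 23.1 kcal/mol of electronic energy to distort partner A, the 7.1 kcal/mol of electronic energy to distort partner B and the electronic interaction energy of -10.9 kcal/mol between them add up to the barrier of 19.3 kcal/mol in electronic energy above the separated molecules at B3LYP-D3(BJ)/def2-SVP in the gas phase. Counted from the complex, the step has a barrier in free energy (harmonic, 1 M) above the complex of the two partners at ωB97M-V/def2-TZVP//B3LYP-D3(BJ)/def2-SVP in the gas phase that comes to 31.2 kcal/mol. The blind forecast of 31.0 kcal/mol for the barrier in free energy (harmonic, 1 M) above the complex of the two partners at ωB97M-V/def2-TZVP//B3LYP-D3(BJ)/def2-SVP in the gas phase lies 0.2 kcal/mol under the calculated value and counts as a hit.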